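`C[C@H:3](c1ccoc1)[OH:1].CC/[CH:6]=[N:5]/C`

C3 of the alcohol in `C[C@H:3](c1ccoc1)[OH:1].CC/[CH:6]=[N:5]/C>>C[C:3](c1ccoc1)=[O:1].CC[CH2:6][NH:5]C` carries a methyl group, a furan ring, the hydroxyl oxygen O1 and the hydrogen H3. O1 in turn holds H1. On the imine side, C6 carries an ethyl group and its own hydrogen, and it is double-bonded to N5, which carries a methyl group.

Reading across the arrow, H3 leaves C3 and ends on C6, and H1 leaves O1 and ends on N5. So H3-C3 and O1-H1 break, H3-C6 and H1-N5 form, C3-O1 rises to a double bond and C6-N5 drops to a single bond. The products are a ketone and a secondary amine.

The step drawn here, read from left to right, is an uncatalysed transfer of two hydrogens from an alcohol to an imine.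

Which structures do the energies rest on? The saddle point and the minima on both sides were optimised at B3LYP-D3(BJ)/def2-SVP in gas phase, and every other level here is a single point on those structures. What follows is electronic energy at B3LYP-D3(BJ)/def2-SVP in the gas phase, with each barrier counted from the separated molecules, wherever nothing else is named.

How far does the barrier differ from level to level on these structures? Taking the single points one at a time, going from B3LYP-D3(BJ)/def2-SVP to B3LYP/6-31G(d)//B3LYP-D3(BJ)/def2-SVP, in electronic energy in the gas phase, raises the barrier, counted from the separated molecules, by 8.7 kcal/mol. With that basis set kept and the functional changed, going from B3LYP-D3(BJ)/def2-SVP to M06-2X/6-31G(d)//B3LYP-D3(BJ)/def2-SVP, in electronic energy in the gas phase, raises the barrier, counted from the separated molecules, by 7.4 kcal/mol. The last single point changes the basis set as well, and there going from B3LYP-D3(BJ)/def2-SVP to ωB97X-D/def2-TZVP//B3LYP-D3(BJ)/def2-SVP, in electronic energy in the gas phase, raises the barrier, counted from the separated molecules, by 7.7 kcal/mol.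

How high, then, is the barrier itself at each level? In the calculation, one set of structures, the saddle point and the minima on both sides as optimised at B3LYP-D3(BJ)/def2-SVP, gives a barrier in electronic energy above the separated molecules in the gas phase of 17.6 kcal/mol at B3LYP-D3(BJ)/def2-SVP, 26.3 kcal/mol at B3LYP/6-31G(d), 25.0 kcal/mol at M06-2X/6-31G(d) and 25.3 kcal/mol at ωB97X-D/def2-TZVP.

And what lies between the two sides of the arrow? The geometry's own level comes first, with a reaction energy that comes to -11.7 kcal/mol in electronic energy between the separate, relaxed molecules of the two sides at B3LYP-D3(BJ)/def2-SVP in the gas phase. The first single point has a reaction energy that comes to -12.9 kcal/mol in electronic energy between the separate, relaxed molecules of the two sides at B3LYP/6-31G(d)//B3LYP-D3(BJ)/def2-SVP in the gas phase. The second shows a reaction energy that comes to -11.1 kcal/mol in electronic energy between the separate, relaxed molecules of the two sides at M06-2X/6-31G(d)//B3LYP-D3(BJ)/def2-SVP in the gas phase. The third gives a reaction energy that comes to -11.2 kcal/mol in electronic energy between the separate, relaxed molecules of the two sides at ωB97X-D/def2-TZVP//B3LYP-D3(BJ)/def2-SVP in the gas phase.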